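Two bonds have to be made in `C/[C:6](C(=O)C(F)(F)F)=[S+:2]\[O-:1].FC(F)(F)C[C:9]#[CH:7]>>C[C@:6]1(C(=O)C(F)(F)F)[S:2][O:1][C:9](CC(F)(F)F)=[CH:7]1`: C6-C7 and O1-C9. As drawn, from left to right, this step is a 1,3-dipolar cycloaddition of a sulfine (a thiocarbonyl oxide) to an alkyne. This sulfine has two forms, and this step starts from the one with the larger group on carbon across from the oxygen; its barrier and reaction energy count from that form alone.

Read the structures with me. On the left you have C6, carrying a methyl group and a trifluoroacetyl group and joined by a double bond to S2. S2 in turn carries O1. The formal charges sit on those two atoms: plus on S2, minus on O1. In the alkyne, C7 is the terminal carbon with its hydrogen, and C9 carries the trifluoroethyl group. Now look at the right-hand side. As drawn, C6 is joined to the terminal carbon C7, and O1 is joined to C9, the carbon with the side chain. Walk round the new ring and you count five atoms: C6, S2, O1, C9, C7. C6-S2 drops to a single bond, and the triple bond C7-C9 becomes the double bond of that ring. The formal charges are gone on this side, C6 has four single bonds, and C7 keeps its hydrogen.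

You need two conventions for what comes next. What follows is electronic energy at B3LYP-D3(BJ)/def2-SVP in the gas phase, with each barrier counted from the complex of the two partners, wherever nothing else is named. By bond order is meant the Wiberg bond order in the IAO basis, by charge the IAO charge.

How high is the barrier? The calculation gives a 22.8 kcal/mol barrier in electronic energy above the complex of the two partners at B3LYP-D3(BJ)/def2-SVP in the gas phase. Beside it stands a 29.7 kcal/mol barrier in electronic energy above the complex of the two partners at ωB97M-V/def2-TZVP//B3LYP-D3(BJ)/def2-SVP in the gas phase.

Where on the way does that summit stand? The transition state comes at 38% of the stretch of the path in which the bonds change.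

And how far have the two forming bonds come at that summit? At the transition state the two forming bonds stand, on average, at 31% of their change in bond order; under 40% counts as early and over 60% as late, so it is early; the per cent of the stretch measures something else, the place on the way. The path runs in one stage.

Take a look at the shape of the summit too. There the reacting atoms form a ring of five atoms, and the carbonyl group on C6 is s-cis: its oxygen is on the same side of its bond to C6 as the double bond C6-S2.

What do C6-C7 and O1-C9 look like on the other side of the summit? At 49% of the stretch of the path in which the bonds change, the electronic energy at B3LYP-D3(BJ)/def2-SVP in the gas phase is 20.8 kcal/mol above the complex of the two partners, with C6-C7 at 2.08 Å (bond order 0.51), O1-C9 at 2.03 Å (0.44).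

Stay with C6-C7 and O1-C9 for one more look: at 97% of that stretch the energy is -30.5 kcal/mol, with C6-C7 at 1.61 Å (bond order 0.94), O1-C9 at 1.45 Å (0.98).

The path goes on beyond the point at 97% of that stretch: the energy there is still 18.9 kcal/mol above the minimum at the product end of the path. In the calculation, the step has a reaction energy of -49.4 kcal/mol in electronic energy between the minima at the two ends of the path at B3LYP-D3(BJ)/def2-SVP in the gas phase. The def2-SVP basis is too small for the bonds of oxidised sulfur. With the geometries unchanged, a better level, ωB97M-V/def2-TZVP, gives this step a reaction energy of -43.2 kcal/mol.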